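The same two molecules stand at the start of all four paths: the diene `CC(=O)O/[CH:4]=[CH:2]/[CH:8]=[CH2:9]` and the alkene `O=C/[CH:1]=[CH:7]/Cl`. C4 of the diene carries the acetoxy group, and C9 is its methylene end. C1 of the alkene carries the formyl group, and C7 carries the chlorine. What differs between the paths? Two things: which end meets which, and whether the approach goes by the name exo or endo.

On the two ortho paths, C9-C7 and C4-C1 form, as in `CC(=O)O/[CH:4]=[CH:2]/[CH:8]=[CH2:9].O=C/[CH:1]=[CH:7]/Cl>>CC(=O)O[C@H:4]1[CH:2]=[CH:8][CH2:9][C@@H:7](Cl)[C@@H:1]1C=O`. On the two meta paths, C9-C1 and C4-C7 form, as in `CC(=O)O/[CH:4]=[CH:2]/[CH:8]=[CH2:9].O=C/[CH:1]=[CH:7]/Cl>>CC(=O)O[C@H:4]1[CH:2]=[CH:8][CH2:9][C@H:1](C=O)[C@H:7]1Cl`. Whichever pair of bonds forms, the rest of the bookkeeping is shared: C8-C2 rises to a double bond, while C9-C8, C2-C4 and C7-C1 each drop to a single bond. A ring of six carbon atoms closes in every product. The exo ortho path leads to `CC(=O)O[C@H]1C=CC[C@@H](Cl)[C@@H]1C=O` and the exo meta path to `CC(=O)O[C@H]1C=CC[C@H](C=O)[C@H]1Cl`. The endo ortho path leads to `CC(=O)O[C@H]1C=CC[C@H](Cl)[C@H]1C=O` and the endo meta path to `CC(=O)O[C@H]1C=CC[C@@H](C=O)[C@@H]1Cl`.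

Three things are open. How far have the new bonds come at each transition state? How high is each barrier? And what separates the four transition states from one another?

Begin with the geometry, where the reacting atoms form a ring of six atoms and the diene is s-cis on all four paths. Before any talk of progress, the measure has to be fixed: by bond order is meant the Wiberg bond order in the IAO basis, at B3LYP-D3(BJ)/def2-SVP. The calculation finds C9-C7 at 2.04 Å and C4-C1 at 2.57 Å at the transition state of the exo ortho path, and the two forming bonds have made 35% of their change in bond order on average. Turning to the other exo structure, the optimised geometry has C9-C1 at 2.33 Å and C4-C7 at 2.16 Å at the transition state of the exo meta path, and the two forming bonds have made 36% of their change in bond order on average. Among the endo structures, one has C9-C7 at 2.05 Å and C4-C1 at 2.54 Å at the transition state of the endo ortho path, and the two forming bonds have made 34% of their change in bond order on average. The remaining one has C9-C1 at 2.34 Å and C4-C7 at 2.14 Å at the transition state of the endo meta path, and the two forming bonds have made 36% of their change in bond order on average. Where do these structures stand along the way from molecules to ring? The transition state is early in all four paths.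

What does reaching each structure demand in energy? The level is ωB97M-V/def2-TZVP//B3LYP-D3(BJ)/def2-SVP in the gas phase and the energies are given in electronic energy, unless something else is named; a barrier is counted from the separated molecules. The calculation gives a barrier of 17.4 kcal/mol in electronic energy above the separated molecules at ωB97M-V/def2-TZVP//B3LYP-D3(BJ)/def2-SVP in the gas phase on the exo ortho path. Next comes a barrier of 18.8 kcal/mol in electronic energy above the separated molecules at ωB97M-V/def2-TZVP//B3LYP-D3(BJ)/def2-SVP in the gas phase on the exo meta path. Then there is a barrier of 15.6 kcal/mol in electronic energy above the separated molecules at ωB97M-V/def2-TZVP//B3LYP-D3(BJ)/def2-SVP in the gas phase on the endo ortho path. The fourth value is a barrier of 17.8 kcal/mol in electronic energy above the separated molecules at ωB97M-V/def2-TZVP//B3LYP-D3(BJ)/def2-SVP in the gas phase on the endo meta path.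

A sceptic now wants these four values read against one another, one contrast at a time. Across the whole set, the computed spread is a range of 3.2 kcal/mol between the lowest and the highest value of the barrier in electronic energy above the separated molecules at ωB97M-V/def2-TZVP//B3LYP-D3(BJ)/def2-SVP in the gas phase in the series. The lowest barrier in electronic energy above the separated molecules at ωB97M-V/def2-TZVP//B3LYP-D3(BJ)/def2-SVP in the gas phase in the series is 15.6 kcal/mol, on the endo ortho path. What does the choice of name do within the ortho pairing? Here the endo ortho path is favoured over the exo ortho path, of the paths computed. As for the size of that gap, going from the endo ortho path to the exo ortho path raises the barrier in electronic energy above the separated molecules at ωB97M-V/def2-TZVP//B3LYP-D3(BJ)/def2-SVP in the gas phase by 1.8 kcal/mol, from 15.6 kcal/mol to 17.4 kcal/mol. And what does the choice of pairing do under each name? Among the endo structures, the barrier in electronic energy above the separated molecules at ωB97M-V/def2-TZVP//B3LYP-D3(BJ)/def2-SVP in the gas phase on the endo meta path, 17.8 kcal/mol, is higher than that on the endo ortho path, 15.6 kcal/mol. Among the exo structures, the barrier in electronic energy above the separated molecules at ωB97M-V/def2-TZVP//B3LYP-D3(BJ)/def2-SVP in the gas phase on the exo ortho path, 17.4 kcal/mol, is lower than that on the exo meta path, 18.8 kcal/mol. One cross comparison remains: the barrier in electronic energy above the separated molecules at ωB97M-V/def2-TZVP//B3LYP-D3(BJ)/def2-SVP in the gas phase on the endo meta path, 17.8 kcal/mol, and that on the exo ortho path, 17.4 kcal/mol, are about the same.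

What sets the transition states apart in their bonds? Which of the two new bonds has come further on the ortho paths? At the transition state of the exo ortho path, C9-C7 is further along than C4-C1. C9-C7 is further along than C4-C1 at the transition state of the endo ortho path. What of the other pairing, judged by distance? C9-C1 at the transition state of the exo meta path, 2.33 Å, is longer than C4-C7, 2.16 Å, and C9-C1 at the transition state of the endo meta path, 2.34 Å, is longer than C4-C7, 2.14 Å. How evenly do the two bonds form? The ortho pairing shows a synchronicity of 0.65 at the transition state of the exo ortho path and a synchronicity of 0.60 at the transition state of the endo ortho path. The meta pairing shows a synchronicity of 0.90 at the transition state of the exo meta path and a synchronicity of 0.85 at the transition state of the endo meta path.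

One question is left, on the products themselves: how do the four reactions compare once the ring has closed? The answer runs in rising order of the reaction energy in electronic energy between the separate, relaxed molecules of the two sides at ωB97M-V/def2-TZVP//B3LYP-D3(BJ)/def2-SVP in the gas phase: the endo meta path, -46.2 kcal/mol, and the endo ortho path, -45.9 kcal/mol, and the exo ortho path, -45.9 kcal/mol, and the exo meta path, -45.2 kcal/mol, about the same.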